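Student: What exactly is the barrier of this step, and which number should I quote?

Tutor: Start with the drawing: `c1coc(/[CH:1]=[CH:8]/[CH:6]=[CH2:7])c1.c1coc([CH:3]=[O:2])n1>>c1coc([C@H:1]2[CH:8]=[CH:6][CH2:7][C@@H:3](c3ncco3)[O:2]2)c1`. A furan ring sits on C1, which is one end of the four-carbon chain C1, C8, C6, C7, and C7 is a methylene end. An oxazole ring sits on C3, the carbon of the aldehyde group, and O2 is its oxygen. The step drawn here, read from left to right, is a hetero-Diels-Alder reaction of a diene with a heterodienophile. Then C7-C3 and C1-O2 are the new bonds, and a six-membered ring closes. C3-O2, C8-C1 and C7-C6 each drop to a single bond, and C6-C8 rises to a double bond. The transition state is endo, and its reacting atoms form a ring of six.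

What could one say before any calculation? The forecaster reasoned that the furan ring would donate electron density into the diene and that the oxazole ring would lower the lowest unoccupied orbital of the carbonyl partner. The forecaster judged that this pairing would help, but it also argued that a carbonyl partner would be poor without a Lewis acid. Lost conjugation between the furan ring and the diene should add to the cost of the climb, and so should the pyramidalizing of three atoms. For the overall energy, the forecaster reasoned that a carbonyl pi bond and a carbon-carbon pi bond would be traded for a carbon-carbon sigma bond and a carbon-oxygen sigma bond. The forecaster expected the product to lie below the reactants, but it expected a clearly smaller release of energy than in an all-carbon ring closure.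

Now for numbers. Throughout, energies are given in electronic energy at ωB97M-V/def2-TZVP//B3LYP-D3(BJ)/def2-SVP in the gas phase and a barrier is counted from the separated molecules, unless something else is named. On that footing the saddle point has a 20.5 kcal/mol barrier at ωB97M-V/def2-TZVP//B3LYP-D3(BJ)/def2-SVP in the gas phase, in electronic energy, above the separated molecules. The blind forecast of 21.0 kcal/mol for the barrier in electronic energy above the separated molecules at ωB97M-V/def2-TZVP//B3LYP-D3(BJ)/def2-SVP in the gas phase was 0.5 kcal/mol too high, which counts as a hit.

From where is that barrier counted? Two partners offer a second zero: the complex they form. That start gives a 24.4 kcal/mol barrier at ωB97M-V/def2-TZVP//B3LYP-D3(BJ)/def2-SVP in the gas phase, in electronic energy, above the complex of the two partners. The level of the geometries has its own gap between these two zeros. Counted from the complex of the two partners the barrier in electronic energy at B3LYP-D3(BJ)/def2-SVP in the gas phase is 5.6 kcal/mol higher than counted from the separated molecules. The depth of the complex is no sharp number here: in a double-zeta basis close partners borrow each other's basis functions, and that lowers both the complex and the transition state by a few kcal/mol against the separated molecules.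

Next, keep the structures and change only the level. Keeping the structures of the saddle point and of the minima on both sides as B3LYP-D3(BJ)/def2-SVP gave them, the barrier in electronic energy above the separated molecules in the gas phase is 17.2 kcal/mol at B3LYP-D3(BJ)/def2-SVP, 24.7 kcal/mol at B3LYP/6-31G(d), 20.2 kcal/mol at M06-2X/6-311+G(d,p), 21.9 kcal/mol at M06-2X/def2-TZVP and 20.5 kcal/mol at ωB97M-V/def2-TZVP. Taking the shifts one at a time, with B3LYP-D3(BJ)/def2-SVP as the reference, B3LYP/6-31G(d)//B3LYP-D3(BJ)/def2-SVP gives a barrier, counted from the separated molecules, that is 7.5 kcal/mol higher, in electronic energy in the gas phase. Next, with B3LYP-D3(BJ)/def2-SVP as the reference, M06-2X/6-311+G(d,p)//B3LYP-D3(BJ)/def2-SVP gives a barrier, counted from the separated molecules, that is 3.0 kcal/mol higher, in electronic energy in the gas phase. The third comparison is this: with B3LYP-D3(BJ)/def2-SVP as the reference, M06-2X/def2-TZVP//B3LYP-D3(BJ)/def2-SVP gives a barrier, counted from the separated molecules, that is 4.7 kcal/mol higher, in electronic energy in the gas phase.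

Solvent comes in at the end of this list. For acetonitrile, going from the gas phase to a conductor-like polarizable continuum model of acetonitrile at B3LYP-D3(BJ)/def2-SVP, in electronic energy, moves the barrier, counted from the separated molecules, by 0.6 kcal/mol: the two values count as about the same, and going from the gas phase to the SMD (solvation model based on density) continuum model of acetonitrile at B3LYP-D3(BJ)/def2-SVP, in electronic energy, moves the barrier, counted from the separated molecules, by 0.5 kcal/mol: the two values count as about the same. For toluene, going from the gas phase to a conductor-like polarizable continuum model of toluene at B3LYP-D3(BJ)/def2-SVP, in electronic energy, moves the barrier, counted from the separated molecules, by 0.3 kcal/mol: the two values count as about the same, and going from the gas phase to the SMD (solvation model based on density) continuum model of toluene at B3LYP-D3(BJ)/def2-SVP, in electronic energy, moves the barrier, counted from the separated molecules, by 0.2 kcal/mol: the two values count as about the same.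

Finally, where does the step lead? The step has a reaction energy of -19.5 kcal/mol at ωB97M-V/def2-TZVP//B3LYP-D3(BJ)/def2-SVP in the gas phase, in electronic energy, between the minima at the two ends of the path. The path has a reaction energy of -13.2 kcal/mol at B3LYP-D3(BJ)/def2-SVP in the gas phase, in electronic energy, between the minima at the two ends of the path. The molecules have a reaction energy of -23.4 kcal/mol at ωB97M-V/def2-TZVP//B3LYP-D3(BJ)/def2-SVP in the gas phase, in electronic energy, between the separate, relaxed molecules of the two sides. The blind forecast of -14.0 kcal/mol for the reaction energy in electronic energy between the separate, relaxed molecules of the two sides at ωB97M-V/def2-TZVP//B3LYP-D3(BJ)/def2-SVP in the gas phase was 9.4 kcal/mol too high.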